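The frontier orbital energies of the two molecules are the starting point for the step `CO[c:5]1o[cH:8][cH:1][cH:2]1.COC(OC)[CH:4]=[O:6]>>COC(OC)[C@H:4]1[C@H:8]2O[C@:5](OC)([CH:2]=[CH:1]2)[O:6]1`. Partner A is `CO[c:5]1[cH:2][cH:1][cH:8]o1`, which bears C1, C2, C5 and C8, and partner B is `COC([CH:4]=[O:6])OC`, which bears C4 and O6. The calculation places the HOMO of partner A at -5.5 eV at B3LYP-D3(BJ)/def2-SVP and the LUMO of partner A at 0.7 eV at B3LYP-D3(BJ)/def2-SVP. Partner B has the HOMO of partner B at -7.0 eV at B3LYP-D3(BJ)/def2-SVP and the LUMO of partner B at -1.2 eV at B3LYP-D3(BJ)/def2-SVP. Which filled orbital faces the nearer empty one across the two partners? The gap from the HOMO of partner B to the LUMO of partner A at B3LYP-D3(BJ)/def2-SVP, 7.6 eV, is larger than the gap from the HOMO of partner A to the LUMO of partner B at B3LYP-D3(BJ)/def2-SVP, 4.3 eV.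

The step drawn here, read from left to right, is a hetero-Diels-Alder reaction of a diene with a heterodienophile. Two bonds form: C8-C4 and C5-O6. In the five-membered ring of partner A, the ring oxygen joins C5 to C8. C5 bears the methoxy group and C8 bears a hydrogen. In partner B, C4 is the carbonyl carbon, O6 is its oxygen, and C4 carries the dimethoxymethyl group. In the drawn product, C4-O6, C8-C1 and C2-C5 each drop to a single bond, and C1-C2 rises to a double bond. Do the two new bonds grow in step, or does one of them run ahead? Does the end of the ring with the methoxy group bond at the same pace as the end with the hydrogen?

At the saddle point the reacting atoms form a ring of six atoms, and the arrangement is exo. The optimised structure has 1.83 Å for C8-C4 and 2.22 Å for C5-O6 at the transition state. The product end of the path has C8-C4 at 1.57 Å at the product end of the path and C5-O6 at 1.47 Å. The charges are IAO charges and the bond orders are of Wiberg's kind, in the IAO basis, at B3LYP-D3(BJ)/def2-SVP. How far has each new bond come? C8-C4 has made 63% of its change in bond order at the transition state, while C5-O6 has made 24% of its change in bond order. Along the path C8-C4 changes before C5-O6, and the path has a single stage. Where on the way from reactants to product does this point lie? The saddle point is central, with a synchronicity of 0.56 at the transition state. Which partner gives electrons on the way there? Partner A has given up 0.39 e of charge at the transition state, and partner B has taken up 0.39 e of charge at the transition state.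

What does it cost to bend each partner into this shape? Unless something else is named, an energy here is an electronic energy at B3LYP-D3(BJ)/def2-TZVP on geometries from B3LYP-D3(BJ)/def2-SVP in the gas phase and a barrier is counted from the separated molecules. The electronic distortion energy of partner A at B3LYP-D3(BJ)/def2-SVP in the gas phase, 23.5 kcal/mol, is larger than that of partner B, 19.7 kcal/mol. Set against this cost is an electronic interaction energy of -35.4 kcal/mol between the two distorted partners at the transition state at B3LYP-D3(BJ)/def2-SVP in the gas phase. How high is the climb? The calculation gives a barrier of 12.1 kcal/mol at B3LYP-D3(BJ)/def2-TZVP//B3LYP-D3(BJ)/def2-SVP in the gas phase, in electronic energy, above the separated molecules. Where does the step end? The product side comes out with a reaction energy of -1.4 kcal/mol at B3LYP-D3(BJ)/def2-TZVP//B3LYP-D3(BJ)/def2-SVP in the gas phase, in electronic energy, between the separate, relaxed molecules of the two sides. On the same geometries the more reliable ωB97M-V/def2-TZVP gives this step a reaction energy of -11.2 kcal/mol.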